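The forecaster could see the structures and the bonds that change, along with the level and the medium, but it could see no number of the calculation. Here is the step as drawn: `C[O:7]/[C:1](O)=[N:5]\[C:3]#N>>C[O:7][C:3]#N.O[C:1]#[N:5]`.

Reading from the left, C1 carries a hydroxy group and the methoxy oxygen O7, and it is double-bonded to N5. N5 is bonded to C3, and C3 ends in a cyano group. On the right stand two separate molecules. In one, O7 with its methyl group is bonded to C3. In the other, C1 keeps the hydroxy group and is triple-bonded to N5. So O7-C3 forms, while N5-C3 and C1-O7 break: two bonds break and one forms. The reacting atoms O7, C1, N5 and C3 make up a ring of four atoms at the transition state.

The forecaster thought a four-center step would be poorly suited to orbital overlap. It reasoned that the reactant would give up its push-pull conjugation on going to the products, so the step should be uphill. It argued that the barrier should carry both costs. An uphill step, it reasoned, should have a transition state resembling the products. It expected N5-C3 to be stretched well beyond its reactant length and the new O7-C3 bond to be fairly short already. It pictured the oxygen meeting a linear carbon short of electrons, so the forming bond should need no great length at the saddle point. The forecaster concluded that the transition state would be late.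

Now to the calculation. Energies are given in electronic energy at ωB97M-V/def2-TZVP//B3LYP-D3(BJ)/def2-SVP in the gas phase, unless something else is named, and a barrier is counted from the minimum at the reactant end of the path. The path has a single stage, and the saddle point on it has a single imaginary frequency of 663i cm-1. The step comes with a 32.9 kcal/mol reaction energy in electronic energy between the minima at the two ends of the path at ωB97M-V/def2-TZVP//B3LYP-D3(BJ)/def2-SVP in the gas phase. For the height of the climb, the barrier in electronic energy above the minimum at the reactant end of the path in the gas phase, always with the saddle point and the minima on both sides as optimised at B3LYP-D3(BJ)/def2-SVP, comes to 97.1 kcal/mol at B3LYP-D3(BJ)/def2-SVP, 99.6 kcal/mol at M06-2X/def2-TZVP and 97.2 kcal/mol at ωB97M-V/def2-TZVP. The blind forecast of 45.0 kcal/mol for the barrier in electronic energy above the minimum at the reactant end of the path at ωB97M-V/def2-TZVP//B3LYP-D3(BJ)/def2-SVP in the gas phase was 52.2 kcal/mol too low.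

Now the geometry, starting with the bond that breaks at C3. The reactant has N5-C3 measuring 1.32 Å at the reactant end of the path, and the saddle point has N5-C3 measuring 1.59 Å at the transition state. The forecast of 1.80 Å for N5-C3 was 0.21 Å too long. The bond that forms at C3 shows O7-C3 measuring 1.29 Å at the product end of the path and O7-C3 measuring 1.54 Å at the transition state. The forecast of 1.85 Å for O7-C3 was 0.31 Å too long. The bond that breaks at C1 shows C1-O7 measuring 1.33 Å at the reactant end of the path and C1-O7 measuring 1.86 Å at the transition state. For the motion of the atoms, O7-C3 makes up 30% of the stretching of the three forming and breaking bonds in the imaginary mode, N5-C3 makes up 31% of the stretching of the three forming and breaking bonds in the imaginary mode, and C1-O7 makes up 38% of the stretching of the three forming and breaking bonds in the imaginary mode.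

How far has each bond come at the saddle point? By bond order is meant the Wiberg bond order in the IAO basis, by charge the IAO charge, at B3LYP-D3(BJ)/def2-SVP. For the two atoms of C1-N5, start at the carbon, with a charge of 0.56 e on C1 at the reactant end of the path and a charge of 0.46 e on C1 at the transition state. Its nitrogen partner has a charge of -0.34 e on N5 at the reactant end of the path and a charge of -0.25 e on N5 at the transition state. The saddle point carries O7-C3 with a bond order of 0.69, N5-C3 with a bond order of 0.70 and C1-O7 with a bond order of 0.38. Alongside them stands C1-N5 with a bond order of 2.13. Expressed as progress, O7-C3 stands at 60% of its change in bond order. N5-C3 stands at 44% of its change in bond order, and C1-O7 stands at 65% of its change in bond order. At the transition state, N5-C3 is less advanced than C1-O7. The three forming and breaking bonds have made 56% of their change in bond order on average at the transition state, alongside a synchronicity of 0.89 at the transition state. On the look of the transition state, the blind forecast that the transition state would be late does not hold: this is a central transition state.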